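Reading the drawing of `C/[N:7]=[C:5](\c1ccc(-c2cccnc2)cc1)[N:6]=[N+:2]=[N-:4]` for my own notes: N7 carries a methyl group and is doubly bonded to C5. C5 has two other substituents: the azide chain, attached through N6, and a benzene ring. That benzene ring is para-disubstituted, with C5 at one end and a pyridine ring at the opposite end. The pyridine is attached through a ring carbon, and one ring carbon separates that attachment point from the pyridine nitrogen.

The azide chain runs N6, N2, N4. As drawn, N2 bears the formal positive charge and N4, the open end of the chain, bears the formal negative charge. Counting along the skeleton gives N7, C5, N6, N2, N4, a row of five atoms with N7 and N4 at its two ends.

The step joins those two ends: the new bond N7-N4 forms and closes the row into a ring. Writing the ring with alternating single and double bonds, N7-C5 and N6-N2 drop to single bonds and C5-N6 rises to a double bond. No bond breaks as drawn, and both formal charges are gone from the product.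

The product, `C[n:7]1[c:5](-c2ccc(-c3cccnc3)cc2)[n:6][n:2][n:4]1`, is a tetrazole, an isomer of the starting azide. Its new ring is five-membered, with four nitrogens and one carbon. The methyl group stays on N7, now a ring nitrogen bonded to both N4 and C5. The benzene ring stays on C5, the ring carbon between N7 and N6, and the pyridine stays para to it. N6, N2 and N4 carry no substituents. So methyl and aryl end up on neighbouring ring atoms.

As drawn, this reaction is an azide-tetrazole ring closure; a card of that class is counted over 32 such reactions that we have computed ourselves, each with a path that joins its two ends; all of them start from an N-methylbenzimidoyl azide with a group in the para position. At ωB97M-V/def2-TZVP//B3LYP-D3(BJ)/def2-SVP in the gas phase, all energies are electronic; a barrier counts from the minimum at the reactant end of the path. The card's barriers have a median of 13.8 kcal/mol; eight of ten lie between 13.7 kcal/mol and 13.9 kcal/mol. Tried on its own members, each left out in turn, the median of the others misses the calculated barrier by 0.1 kcal/mol on the mean; 100% of these estimates lie within two kcal/mol. Left out in its turn, this reaction is given 13.8 kcal/mol. The barrier from the calculation itself is 13.8 kcal/mol. Against the card's middle eight tenths this barrier lies at the span's lower edge. The estimate came out exactly right, to the tenth; the card's mean error is 0.1 kcal/mol. At the saddle point, N7-N4: between 2.19 Å and 2.20 Å in eight of ten of the card's reactions, 2.20 Å by the card's estimate, 2.20 Å in the calculation. As judged by how far its bonds have changed, the saddle point is early.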